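Bonds to make and break in `C/[N:3]=[C:9](\N)[C:2](=O)[C@@H:5](C)O>>C[N:3]1[C:2](=O)[C@@:9]1(N)[C@@H:5](C)O`: C5-C9 and C2-N3 form, C5-C2 breaks, C9-N3 drops to a single bond. A carbon-carbon bond forms, a carbon-nitrogen bond forms, a carbon-carbon bond breaks and a carbon-nitrogen double bond becomes a single bond: this pattern the step shares with the other members of its class, steps that start from one molecule, all from a public data set, all recomputed alike. In the steps of one class the same bonds change and the same ones share an atom; the members have at most 10 non-hydrogen atoms.

The reactant is an open-chain amidine carrying a ketone. N3 bears a methyl group and is double-bonded to C9. C9 bears an amino group and is bonded to the carbonyl carbon C2. C2 is bonded in turn to C5, a stereocentre with a methyl group, a hydroxyl group and a hydrogen. C2 and C9 are neighbours, and the carbon C5 goes over from the one to the other, taking its three substituents along. N3 takes the place on C2 that C5 leaves. At the saddle point the reacting atoms form a ring of four atoms. What is new in the product is a three-membered lactam ring made of N3, C2 and C9. The carbonyl at C2 is now an amide carbonyl, N3 bears its methyl group and two ring bonds, and C9 is a stereocentre carrying the amino group and the side chain through C5.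

Electronic energies in the gas phase, barriers from the minimum at the reactant end of the path; both levels on geometries from B3LYP-D3(BJ)/def2-SVP. From B3LYP-D3(BJ)/def2-SVP to ωB97M-V/def2-TZVP this step's barrier goes from 89.1 kcal/mol to 93.9 kcal/mol: by +4.8 kcal/mol. The class's own record, 101 steps computed alike: a median move of -0.3 kcal/mol, eight of ten from -3.8 kcal/mol to +4.2 kcal/mol: this step lies over the upper end of that span. In the median the class hardly moves, by -0.3 kcal/mol: what matters is the allowance; what carries over to a next step computed alike is the barrier at B3LYP-D3(BJ)/def2-SVP plus the class's median, with an allowance of 4.5 kcal/mol, as an estimate of the barrier at ωB97M-V/def2-TZVP: the sum lay that near in eight of ten or more of the steps counted. This step's own two misses: 4.8 kcal/mol with nothing added, 5.1 kcal/mol with the median added (88.8 kcal/mol against 93.9 kcal/mol); the second is outside the allowance; for this one step adding the median widens the miss. This step is itself among the 101 steps counted.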